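`F[C:6][Cl:8].C[SiH:9](C)c1ccc([N+](=O)[O-])cc1`

Two bonds have to form, C6-Si9 and C6-H9, and one has to break, Si9-H9, in the step `F[C:6][Cl:8].C[SiH:9](C)c1ccc([N+](=O)[O-])cc1>>C[Si:9](C)(c1ccc([N+](=O)[O-])cc1)[C@@H:6](F)[Cl:8]`. The step drawn here, read from left to right, is an insertion of a singlet carbene into the Si-H bond of a hydrosilane. The carbene is `F[C:6][Cl:8]`: C6 is bonded to two atoms, fluorine and Cl8. The hydrosilane is `C[SiH:9](C)c1ccc([N+](=O)[O-])cc1`: Si9 bears two methyl groups, a benzene ring and H9, and the ring carries a nitro group para to silicon. The step joins these two molecules into one, and no atom is lost. In `C[Si:9](C)(c1ccc([N+](=O)[O-])cc1)[C@@H:6](F)[Cl:8]`, C6 has four neighbours, namely fluorine, Cl8, Si9 and the former H9, and it is drawn as a stereocentre of one configuration. Si9 again has four neighbours, with C6 in the place of H9. H9 has changed its partner from Si9 to C6, and C6 is the atom that receives both new bonds. The ring, the nitro group and the two methyl groups are drawn alike on both sides of the arrow.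

For the numbers below, unless the sentence names something else, read every energy as electronic energy at B3LYP-D3(BJ)/def2-SVP in the gas phase and every barrier as measured from the complex of the two partners. Throughout, the bond orders are of Wiberg's kind, in the IAO basis. Three matters are open at this stage: where the transition state stands on the path, how far the three bonds have come there, and how high the barrier is. The atoms to watch along the way are C6, Si9 and H9. The calculation follows them through the stretch in which their bonds change: 25% into the stretch of the path in which the bonds change, the electronic energy at B3LYP-D3(BJ)/def2-SVP in the gas phase stands at 5.3 kcal/mol above the complex of the two partners; C6-Si9 is 2.78 Å long (bond order 0.11), C6-H9 is 2.15 Å long (0.09), Si9-H9 is 1.50 Å long (0.83).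

Where does the transition state lie? The transition state lies at 65% of the stretch of the path in which the bonds change. At that place the same three atoms C6, Si9 and H9 stand as follows: 65% into the stretch of the path in which the bonds change, the electronic energy at B3LYP-D3(BJ)/def2-SVP in the gas phase stands at 8.7 kcal/mol above the complex of the two partners; C6-Si9 is 2.27 Å long (bond order 0.36), C6-H9 is 1.76 Å long (0.31), Si9-H9 is 1.56 Å long (0.60). How far have C6-Si9, C6-H9 and Si9-H9 come there on average? At the transition state the three forming and breaking bonds stand, on average, at 37% of their change in bond order; under 40% counts as early and over 60% as late, so it is early; the per cent of the stretch measures something else, the place on the way. How high is the barrier? The calculation gives an 8.7 kcal/mol barrier at B3LYP-D3(BJ)/def2-SVP in the gas phase, in electronic energy, above the complex of the two partners. Beside it stands an 8.7 kcal/mol barrier at ωB97M-V/def2-TZVP//B3LYP-D3(BJ)/def2-SVP in the gas phase, in electronic energy, above the complex of the two partners.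

At 65% of the stretch of the path in which the bonds change, the path is not yet at its end: the energy there lies 76.8 kcal/mol above the minimum at the product end of the path. The whole step carries a reaction energy of -68.1 kcal/mol at B3LYP-D3(BJ)/def2-SVP in the gas phase, in electronic energy, between the minima at the two ends of the path.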